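As drawn in `C/[CH:6]=[CH:4]/[CH:2]=[CH:7]\[C:9](OC(F)(F)F)=[C:3]=O>>C[C@@H:6]1[CH:4]=[CH:2][CH:7]=[C:9](OC(F)(F)F)[C:3]1=O`, a methyl group and one hydrogen sit on C6, the outer end of the diene, and a trifluoromethoxy group, bound through its oxygen, sits on C9, the carbon next to C3. The two atoms that become bonded are C6 and C3. C4, C2 and C7, which lie between C6 and C9 along the chain, carry one hydrogen each. The reactant is an open-chain ketene: C3 bears the ketene oxygen by a double bond and is tied to C9 by a second double bond, and a single bond from C7 to C9 joins this unit to the diene, whose own double bonds lie between C6 and C4 and between C2 and C7. In one step the end of the chain reaches the ketene carbon, and C3-C6 forms. C4-C6 drops to a single bond and C2-C4 rises to a double bond; C7-C2 drops to a single bond and C9-C7 rises to a double bond; C3-C9 drops to a single bond. The product is a ketone built on a new six-membered carbon ring. C6 is now a saturated ring carbon with its methyl group and its hydrogen, and C3 a ring carbon with the carbonyl oxygen. A card (the numbers of one class's reactions, counted together) of this reaction's class rests on 33 reactions that we have computed ourselves; each is, as drawn, a six-electron ring closure of a dienylketene to a cyclohexa-2,4-dienone; without exception they start from a dienylketene with an (E) methyl group on the diene's end carbon and a group on the ketene's outer carbon. A barrier counts from the minimum at the reactant end of the path; all energies are electronic, at ωB97M-V/def2-TZVP//B3LYP-D3(BJ)/def2-SVP in the gas phase. The card's median barrier is 8.9 kcal/mol, and eight of ten of its barriers lie between 4.7 kcal/mol and 10.9 kcal/mol. The card checks itself: one member is left out and estimated by the median of the rest, and so each in turn; the mean miss is 1.6 kcal/mol, and for 67% of the members the estimate comes within two kcal/mol. The estimate for this reaction is 9.0 kcal/mol: the median of the members beside it. Calculated, this reaction's barrier is 4.4 kcal/mol. Against the card's middle eight tenths this barrier lies under the span's lower end. The estimate came out 4.6 kcal/mol too high, a miss larger than the card's mean error of 1.6 kcal/mol. At the saddle point, eight of ten of the card's reactions show C3-C6 at 2.16 Å to 2.32 Å; estimate 2.23 Å, calculation 2.33 Å.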